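`CO[CH2:5][C@@H:8](C#N)[O:9][C:6](SC)=[S:2]`

The bonds that have to be made and broken are three: H5-S2 forms, and H5-C5 and C8-O9 break, in the reaction `CO[CH2:5][C@@H:8](C#N)[O:9][C:6](SC)=[S:2]>>CO/[CH:5]=[CH:8]\C#N.CS[C:6](=[O:9])[SH:2]`. As drawn, from left to right, this step is a Chugaev elimination. The reactant is `CO[CH2:5][C@@H:8](C#N)[O:9][C:6](=[S:2])SC`: C8 carries the cyano group, O9 and one hydrogen, and its neighbour C5 carries the methoxy group and two hydrogens, of which H5 is one. O9 links C8 to C6, and C6 also holds the methylthio group and S2, doubly bonded to it.

Read across the arrow, the drawing asks for a transfer: H5 leaves C5 and ends on S2, and O9 leaves C8 and stays on C6. The two carbons that each give up a bond are neighbours, so C5-C8 rises to a double bond. That gives `CO/[CH:5]=[CH:8]\C#N`, which keeps the methoxy group on C5 and the cyano group on C8. On the other side, O9-C6 rises to a double bond and C6-S2 drops to a single bond. That gives `CS[C:6](=[O:9])[SH:2]`, with the former H5 on S2 and the methylthio group still on C6. The stereocentre drawn at C8 is gone in the product. At the transition state the reacting atoms H5, C5, C8, O9, C6 and S2 form a ring of six atoms. What stays open is how high that transition state stands and where on the path it lies.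

The path runs in one stage. The three bonds to follow are H5-S2, H5-C5 and C8-O9. The bond orders are of Wiberg's kind, in the IAO basis. Unless the sentence names something else, read every energy as electronic energy at B3LYP-D3(BJ)/def2-SVP in the gas phase and every barrier as measured from the minimum at the reactant end of the path. Near the start of the stretch in which they change, the atoms to look at are H5, on C5, and O9, on C8. The point at 3% of the stretch of the path in which the bonds change has an electronic energy at B3LYP-D3(BJ)/def2-SVP in the gas phase of 20.5 kcal/mol above the minimum at the reactant end of the path, with 2.24 Å for H5-S2 (bond order 0.05), 1.10 Å for H5-C5 (0.88), 1.59 Å for C8-O9 (0.81).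

How far have the three bonds come at the transition state? Early or late is judged here by the bond orders: on average the three forming and breaking bonds have come 41% of their way at the transition state (early under 40%, late over 60%), which makes it central; the place on the way, in per cent of the stretch, is a second measure. And how high does it stand? The calculation gives a 38.6 kcal/mol barrier at B3LYP-D3(BJ)/def2-SVP in the gas phase, in electronic energy, above the minimum at the reactant end of the path, and beside it a 47.9 kcal/mol barrier at ωB97M-V/def2-TZVP//B3LYP-D3(BJ)/def2-SVP in the gas phase, in electronic energy, above the minimum at the reactant end of the path. Which point of the stretch is the transition state, and how do H5-S2, H5-C5 and C8-O9 stand there? The point at 54% of the stretch of the path in which the bonds change has an electronic energy at B3LYP-D3(BJ)/def2-SVP in the gas phase of 38.6 kcal/mol above the minimum at the reactant end of the path, with 1.90 Å for H5-S2 (bond order 0.26), 1.21 Å for H5-C5 (0.64), 2.07 Å for C8-O9 (0.31). The path goes on beyond the point at 54% of that stretch: the energy there is still 49.5 kcal/mol above the minimum at the product end of the path. The step has a reaction energy of -10.9 kcal/mol at B3LYP-D3(BJ)/def2-SVP in the gas phase, in electronic energy, between the minima at the two ends of the path.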